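`COc1ccc([C:8]#[N+:3][N-:9][C:4](OC)=[O:6])cc1`

I have to make C8-O6 in `COc1ccc([C:8]#[N+:3][N-:9][C:4](OC)=[O:6])cc1>>COc1ccc(-[c:8]2[o:6][c:4](OC)[n:9][n:3]2)cc1`. No bond is drawn as breaking. I read the left side atom by atom. C8 carries the para-methoxyphenyl ring and is triply bonded to N3. N3 carries a formal plus charge. N9 carries a formal minus charge and is bonded to N3 and to C4. C4 holds the methoxy oxygen and the carbonyl oxygen O6.

Now the right side. The ring as drawn has five atoms. Going round, they are C8, O6, C4, N9 and N3. The formal charges are gone. C4-O6 drops to a single bond. N9-C4 rises to a double bond. C8-N3 is drawn triple on the left and stands in the ring on the right.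

I can name the step now. As drawn, from left to right, this step is a ring closure of an N-acyl nitrile imine to a 1,3,4-oxadiazole. The ring closes through the carbonyl oxygen of the alkoxycarbonyl group on nitrogen, not through that group's alkoxy oxygen.

Three things are open. How high is the saddle point between these two structures? How far does that number move when I change the level on the same geometries, or change the medium? Where does the step end?

I need a convention before any energy. The level is ωB97M-V/def2-TZVP//B3LYP-D3(BJ)/def2-SVP in the gas phase and the energies are given in electronic energy, unless something else is named; a barrier is counted from the reactant at its lowest located minimum. I start with the saddle point itself, and the calculation gives a barrier of 9.2 kcal/mol in electronic energy above the reactant at its lowest located minimum at ωB97M-V/def2-TZVP//B3LYP-D3(BJ)/def2-SVP in the gas phase.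

Now I hold the structures still and change the method. Keeping the structures of the saddle point and of the minima on both sides as B3LYP-D3(BJ)/def2-SVP gave them, the barrier in electronic energy above the reactant at its lowest located minimum in the gas phase is 11.2 kcal/mol at B3LYP-D3(BJ)/def2-SVP, 9.1 kcal/mol at B3LYP-D3(BJ)/6-31G(d), 12.4 kcal/mol at M06-2X/6-311+G(d,p), 11.0 kcal/mol at PBE0-D3(BJ)/def2-TZVP and 9.2 kcal/mol at ωB97M-V/def2-TZVP.

I commit to one reference for the comparison, the level that made the geometries. Going from B3LYP-D3(BJ)/def2-SVP to B3LYP-D3(BJ)/6-31G(d)//B3LYP-D3(BJ)/def2-SVP, in electronic energy in the gas phase, lowers the barrier, counted from the reactant at its lowest located minimum, by 2.1 kcal/mol. Next, going from B3LYP-D3(BJ)/def2-SVP to M06-2X/6-311+G(d,p)//B3LYP-D3(BJ)/def2-SVP, in electronic energy in the gas phase, raises the barrier, counted from the reactant at its lowest located minimum, by 1.2 kcal/mol. Then, going from B3LYP-D3(BJ)/def2-SVP to PBE0-D3(BJ)/def2-TZVP//B3LYP-D3(BJ)/def2-SVP, in electronic energy in the gas phase, moves the barrier, counted from the reactant at its lowest located minimum, by 0.2 kcal/mol, which counts as about the same.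

The medium is the last thing I vary. I begin with the polar solvent model. Going from the gas phase to a conductor-like polarizable continuum model of acetonitrile at B3LYP-D3(BJ)/def2-SVP, in electronic energy, raises the barrier, counted from the reactant at its lowest located minimum, by 1.1 kcal/mol. I turn to the other solvent. Going from the gas phase to a conductor-like polarizable continuum model of toluene at B3LYP-D3(BJ)/def2-SVP, in electronic energy, moves the barrier, counted from the reactant at its lowest located minimum, by 0.6 kcal/mol, which counts as about the same. I keep that solvent and swap the model. Going from the gas phase to the SMD (solvation model based on density) continuum model of toluene at B3LYP-D3(BJ)/def2-SVP, in electronic energy, moves the barrier, counted from the reactant at its lowest located minimum, by 0.9 kcal/mol, which counts as about the same.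

That leaves the end of the step, the closed ring.

The step has a reaction energy of -32.4 kcal/mol in electronic energy between the minima at the two ends of the path at ωB97M-V/def2-TZVP//B3LYP-D3(BJ)/def2-SVP in the gas phase.

The step has a reaction energy of -23.8 kcal/mol in electronic energy between the minima at the two ends of the path at B3LYP-D3(BJ)/def2-SVP in the gas phase.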